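Nitrone plus isothiocyanate, notes for later. The reaction as drawn: `C1C[N+:3]([O-:7])=[CH:1]C1.CC[N:5]=[C:4]=[S:6]>>CC/[N:5]=[C:4]1\[C@H:1]2CCC[N:3]2[O:7][S:6]1`.

The left partner, `[O-:7][N+:3]1=[CH:1]CCC1`, is a five-membered ring of four carbons and one nitrogen. Three of the ring carbons are methylene groups. The fourth, C1, carries one hydrogen and is joined to N3 by a drawn double bond. N3 also bears O7, with the formal plus on N3 and the formal minus on O7. The right partner, `CC[N:5]=[C:4]=[S:6]`, has an ethyl group on N5, and C4 sits between N5 and S6, drawn with a double bond to each. C4 has no other substituent.

The product, `CC/[N:5]=[C:4]1/[S:6][O:7][N:3]2CCC[C@H:1]12`, is drawn as two five-membered rings sharing one bond. Two bonds form: C1-C4 and O7-S6. C1-N3 drops to a single bond, and C4-S6 drops to a single bond. C1 still carries its hydrogen, and C4 carries N5 outside the new ring, with the ethyl group on N5.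

As drawn, from left to right, this step is a 1,3-dipolar cycloaddition of a nitrone to an isothiocyanate. This way round at the carbon-sulfur double bond is one of several ways in which these two partners could add: at either double bond of the isothiocyanate group, and either way round at each; calculation alone does not settle which way such partners take in an experiment.

The two distances to watch are C1-C4 and O7-S6. By bond order is meant the Wiberg bond order in the IAO basis, by charge the IAO charge. Energies are given in electronic energy at B3LYP-D3(BJ)/def2-SVP in the gas phase and a barrier is counted from the complex of the two partners, unless something else is named.

Take the pairs C1 with C4 and O7 with S6: 2% of the way along the stretch of the path in which the bonds change, the electronic energy at B3LYP-D3(BJ)/def2-SVP in the gas phase lies 18.4 kcal/mol above the complex of the two partners; C1-C4 measures 2.56 Å (bond order 0.06), O7-S6 measures 2.70 Å (0.04).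

Where does the transition state lie? The transition state lies at 44% of the stretch of the path in which the bonds change.

How high is it? The calculation has a 34.3 kcal/mol barrier at B3LYP-D3(BJ)/def2-SVP in the gas phase, in electronic energy, above the complex of the two partners. Beside it stands a 38.3 kcal/mol barrier at ωB97M-V/def2-TZVP//B3LYP-D3(BJ)/def2-SVP in the gas phase, in electronic energy, above the complex of the two partners.

How far have the bond changes come there, taken as a whole? Judged by how far the bond changes have come at the transition state, 46% on average (under 40% early, over 60% late), the transition state is central; the per cent of the stretch says where it lies on the way, which is another measure.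

Which of the two new bonds has come further at that point? At the transition state, O7-S6 is less advanced than C1-C4.

And do C1-C4 and O7-S6 change together or one after the other? Along the path C1-C4 changes before O7-S6.

At what point of the stretch is each of them half changed? C1-C4 is half changed at 40% of the stretch of the path in which the bonds change; O7-S6 is half changed at 56% of that stretch.

The path has a single stage.

Then C1-C4 and O7-S6 again: 97% of the way along the stretch of the path in which the bonds change, the electronic energy at B3LYP-D3(BJ)/def2-SVP in the gas phase lies 22.6 kcal/mol above the complex of the two partners; C1-C4 measures 1.57 Å (bond order 0.92), O7-S6 measures 1.94 Å (0.74).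

From the point at 97% of that stretch the energy has 2.5 kcal/mol yet to fall to the minimum at the product end of the path. The step has a reaction energy of 20.1 kcal/mol at B3LYP-D3(BJ)/def2-SVP in the gas phase, in electronic energy, between the minima at the two ends of the path. This step's reaction energy is better taken from ωB97M-V/def2-TZVP, which on the same geometries gives +9.9 kcal/mol.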